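The forecaster had the structures, the bonds that change, the level and the medium. It had no number from the calculation. I begin from the same place. The step is `C[C:2](=[O:6])[C@@H:9](CC#N)[SiH3:3]>>C/[C:2]([O:6][SiH3:3])=[CH:9]/CC#N`. As drawn, from left to right, this step is a 1,3-shift of a silyl group from carbon to oxygen.

I read the drawing. On the left, Si3 sits on C9. C9 also carries a methylene that ends in a cyano group. C9 is joined to C2, and C2 carries a methyl group and O6. On the right, Si3 sits on O6 and a double bond joins C9 to C2. So Si3-O6 forms and Si3-C9 breaks. C9-C2 rises to a double bond. C2-O6 drops to a single bond.

Now I follow the forecaster's reasoning. The forecaster pictured silicon bound to both C9 and O6 in the transition state. It reasoned that silicon could do this by expanding its coordination. The forecaster argued that swapping the silicon-carbon bond for a stronger silicon-oxygen bond should pull the transition state toward the reactant side. It expected the bridging geometry to keep both partial bonds long. The forecaster concluded that the transition state would be central. It thought the cyano group should ease the barrier a little. It guessed a figure for the barrier and one for each of the two partial bonds.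

Now the calculation, one question at a time. I take the bond that breaks. The optimised structure has Si3-C9 at 1.92 Å at the reactant end of the path. Then comes Si3-C9 at 2.28 Å at the transition state. The forecast of 2.28 Å for Si3-C9 was exactly right, which counts as a hit.

I turn to the bond being made. The product holds Si3-O6 at 1.68 Å at the product end of the path. The computed saddle point has Si3-O6 at 1.91 Å at the transition state. The forecast of 1.96 Å for Si3-O6 was 0.05 Å too long, which counts as a hit.

What is the motion across the saddle? I find a single imaginary frequency of 430i cm-1. Si3-O6 makes up 31% of the stretching of the two forming and breaking bonds in the imaginary mode. Si3-C9 makes up 69% of the stretching of the two forming and breaking bonds in the imaginary mode.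

Now the electrons. Charges are IAO charges and bond orders are Wiberg bond orders in the IAO basis, at B3LYP-D3(BJ)/def2-SVP. I look at silicon. Si3 carries a charge of 0.63 e on Si3 at the reactant end of the path and a charge of 0.74 e on Si3 at the transition state. I look at the arriving oxygen. O6 carries a charge of -0.40 e on O6 at the reactant end of the path and a charge of -0.46 e on O6 at the transition state.

Next I weigh the bonds. The two drawn changes stand at a bond order of 0.47 for Si3-O6 and a bond order of 0.40 for Si3-C9. Inside the backbone I see a bond order of 1.27 for C9-C2 and a bond order of 1.42 for C2-O6. Si3-O6 has made 58% of its change in bond order. Si3-C9 has made 55% of its change in bond order. The two forming and breaking bonds have made 56% of their change in bond order on average. I also get a synchronicity of 0.97 at the transition state. How does the saddle look overall? The blind forecast that the transition state would be central holds: the transition state is central.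

That leaves the energy. The level is PBE0-D3(BJ)/def2-TZVP//B3LYP-D3(BJ)/def2-SVP in the gas phase and the energies are given in electronic energy, unless something else is named; a barrier is counted from the reactant at its lowest located minimum. Overall the step has a -7.6 kcal/mol reaction energy in electronic energy between the separate, relaxed molecules of the two sides at PBE0-D3(BJ)/def2-TZVP//B3LYP-D3(BJ)/def2-SVP in the gas phase. How high is the pass? The barrier in electronic energy above the reactant at its lowest located minimum in the gas phase, always with the saddle point and the minima on both sides as optimised at B3LYP-D3(BJ)/def2-SVP, comes to 34.0 kcal/mol at B3LYP-D3(BJ)/def2-SVP, 35.1 kcal/mol at M06-2X/6-311+G(d,p), 30.3 kcal/mol at ωB97M-V/def2-TZVP, 36.4 kcal/mol at ωB97X-D/6-311+G(d,p) and 30.4 kcal/mol at PBE0-D3(BJ)/def2-TZVP. The blind forecast of 28.0 kcal/mol for the barrier in electronic energy above the reactant at its lowest located minimum at PBE0-D3(BJ)/def2-TZVP//B3LYP-D3(BJ)/def2-SVP in the gas phase was 2.4 kcal/mol too low.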